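In `CC1(C)CC(=O)[N-:5][N+:1]1=[CH2:3]`, N5 bears a negative formal charge and is bonded to the carbon of the ring carbonyl group. Its neighbour N1 bears a positive formal charge, is double-bonded to the methylene end C3, and is also bonded to a ring carbon that carries two methyl groups. A ring methylene group links that carbon to the carbonyl carbon, which closes a five-membered ring. In `C[CH:7]=[O:2]`, the carbonyl carbon C7 carries one methyl group and one hydrogen, and O2 is double-bonded to it.

The step under discussion is `CC1(C)CC(=O)[N-:5][N+:1]1=[CH2:3].C[CH:7]=[O:2]>>CC1(C)CC(=O)[N:5]2[N:1]1[CH2:3][O:2][C@@H:7]2C`.

As drawn, from left to right, this step is a 1,3-dipolar cycloaddition of an azomethine imine to a carbonyl group.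

Two bonds form, C3-O2 and N5-C7. C3-N1 drops to a single bond, and so does O2-C7. The product keeps the original ring and gains a second five-membered ring, made up of N1, C3, O2, C7 and N5.

The saddle point and the minima on both sides were optimised at B3LYP-D3(BJ)/def2-SVP, and every other level discussed here is a single point on those geometries. The transition state has the exo shape. Two questions are open. How high is the barrier at the level of the optimisation, and what does each of the other levels give for this one saddle point?

What follows is electronic energy at B3LYP-D3(BJ)/def2-SVP in the gas phase, with each barrier counted from the separated molecules, wherever nothing else is named. For the optimisation's own level, the calculation places the saddle point at a 0.8 kcal/mol barrier at B3LYP-D3(BJ)/def2-SVP in the gas phase, in electronic energy, above the separated molecules. The step as a whole carries a reaction energy of -25.6 kcal/mol at B3LYP-D3(BJ)/def2-SVP in the gas phase, in electronic energy, between the separate, relaxed molecules of the two sides.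

The same saddle point also shows a 12.5 kcal/mol barrier at B3LYP-D3(BJ)/def2-SVP in the gas phase, in electronic energy, above the complex of the two partners. Counted from the complex of the two partners the barrier in electronic energy at B3LYP-D3(BJ)/def2-SVP in the gas phase is 11.7 kcal/mol higher than counted from the separated molecules. One caution: in a basis of this size each partner borrows the other's basis functions once the two are close, which lowers the complex and the transition state by a few kcal/mol against the separated molecules (basis-set superposition).

What, then, do the single points give? Take first the level that keeps the basis set of the optimisation, B3LYP/def2-SVP. Its energies yield a 7.7 kcal/mol barrier at B3LYP/def2-SVP//B3LYP-D3(BJ)/def2-SVP in the gas phase, in electronic energy, above the separated molecules. For the two sides of the step, the single points yield a reaction energy of -19.0 kcal/mol at B3LYP/def2-SVP//B3LYP-D3(BJ)/def2-SVP in the gas phase, in electronic energy, between the separate, relaxed molecules of the two sides. From B3LYP-D3(BJ)/def2-SVP to B3LYP/def2-SVP//B3LYP-D3(BJ)/def2-SVP the barrier, counted from the separated molecules, rises by 6.9 kcal/mol; both barriers are in electronic energy in the gas phase.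

The remaining level, B3LYP/6-31G(d), changes the basis set as well. On the saddle point it yields an 8.0 kcal/mol barrier at B3LYP/6-31G(d)//B3LYP-D3(BJ)/def2-SVP in the gas phase, in electronic energy, above the separated molecules. Between the two sides of the step it places a reaction energy of -18.4 kcal/mol at B3LYP/6-31G(d)//B3LYP-D3(BJ)/def2-SVP in the gas phase, in electronic energy, between the separate, relaxed molecules of the two sides. From B3LYP-D3(BJ)/def2-SVP to B3LYP/6-31G(d)//B3LYP-D3(BJ)/def2-SVP the barrier, counted from the separated molecules, rises by 7.2 kcal/mol; both barriers are in electronic energy in the gas phase.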